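Look at the drawing before anything else, class: `c1ccc([C:3]#[N+:1][CH2-:2])cc1.C[C:7]#[C:9]c1ccoc1>>C[C:7]1=[C:9](c2ccoc2)[C:3](c2ccccc2)=[N:1][CH2:2]1`. On the left stands `[CH2-:2][N+:1]#[C:3]c1ccccc1`, and all four members share this partner. C3 carries a phenyl ring. Next to C3 sits N1, with a formal positive charge, and next to N1 sits C2, a methylene end with a formal negative charge. The other partner in this drawing is `C[C:7]#[C:9]c1ccoc1`, with C7 and C9 joined by a triple bond. C7 carries a methyl group. C9 carries a 3-furyl group, and that is the place where the members part company.

What do all four have in common? Two bonds form, C3-C9 and C2-C7, and the atoms C2, N1, C3, C9 and C7 end up in one ring. C9-C7 is drawn as a triple bond in the starting alkyne and as a double bond in the ring, and N1-C3 likewise goes from a triple bond to a double bond. Take a look at the product as drawn, `CC1=C(c2ccoc2)C(c2ccccc2)=NC1`: it holds a five-membered ring with one nitrogen in it.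

Now meet the other three partners. You have `C[C:7]#[C:9]CC#N` in the cyanomethyl member, `C[C:7]#[C:9]c1ncco1` in the oxazol-2-yl member and `C[C:7]#[C:9]c1ccco1` in the 2-furyl member. In each of them the methyl group stays on C7, and the group that varies stays on C9.

Where does the difference sit, then? Right on C9, an atom that takes up one of the new bonds. How would you sort the members? Look at the atom that is attached to C9. Three members attach a five-membered ring there through a ring carbon: the 3-furyl, the 2-furyl and the oxazol-2-yl member. The cyanomethyl member stands apart: C9 bears a methylene carbon, and that methylene carbon bears the cyano group.

You can sort the three ring members further by the neighbours of the attached ring carbon. In the 2-furyl member that carbon has the ring oxygen as a neighbour. In the oxazol-2-yl member it lies between the ring oxygen and the ring nitrogen. In the 3-furyl member both of its ring neighbours are carbons, and the oxygen sits two bonds away from it.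

Two questions are now open. How high is the barrier for each member? And which other quantity changes from member to member along with it?

One convention comes in at this point: unless something else is named, an energy here is an electronic energy at ωB97M-V/def2-TZVP on geometries from B3LYP-D3(BJ)/def2-SVP in the gas phase and a barrier is counted from the complex of the two partners. How high is each barrier, then? In rising order of the barrier in electronic energy above the complex of the two partners at ωB97M-V/def2-TZVP//B3LYP-D3(BJ)/def2-SVP in the gas phase: the oxazol-2-yl member, 12.5 kcal/mol; the 2-furyl member, 14.1 kcal/mol, and the cyanomethyl member, 14.4 kcal/mol, about the same; the 3-furyl member, 16.5 kcal/mol. The computed series covers a range of 4.0 kcal/mol between the lowest and the highest value of the barrier in electronic energy above the complex of the two partners at ωB97M-V/def2-TZVP//B3LYP-D3(BJ)/def2-SVP in the gas phase in the series.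

Now take the energy between the two ends of the path. The calculation puts the drawn reaction at a reaction energy for the 3-furyl member of -87.7 kcal/mol in electronic energy between the minima at the two ends of the path at ωB97M-V/def2-TZVP//B3LYP-D3(BJ)/def2-SVP in the gas phase. Beside it stands a reaction energy for the cyanomethyl member of -90.0 kcal/mol in electronic energy between the minima at the two ends of the path at ωB97M-V/def2-TZVP//B3LYP-D3(BJ)/def2-SVP in the gas phase. Then comes a reaction energy for the oxazol-2-yl member of -90.7 kcal/mol in electronic energy between the minima at the two ends of the path at ωB97M-V/def2-TZVP//B3LYP-D3(BJ)/def2-SVP in the gas phase. The remaining partner brings a reaction energy for the 2-furyl member of -89.1 kcal/mol in electronic energy between the minima at the two ends of the path at ωB97M-V/def2-TZVP//B3LYP-D3(BJ)/def2-SVP in the gas phase. Does the reaction energy go along with the barrier here?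

Among the four members, in every pair that differs in both, the lower barrier in electronic energy above the complex of the two partners at ωB97M-V/def2-TZVP//B3LYP-D3(BJ)/def2-SVP in the gas phase goes with the lower reaction energy between the minima at the two ends of the path; in one further pair the barrier differs though the reaction energy does not.

Now move to the transition state itself. One more convention belongs here: the bond orders are of Wiberg's kind, in the IAO basis and the charges are IAO charges, at B3LYP-D3(BJ)/def2-SVP. Where on the path does this point lie? The transition state is early in all four members.

How much of the two new bonds exists at that point? The two forming bonds have made 19% of their change in bond order on average at the transition state of the 3-furyl member, and the two forming bonds have made 20% of their change in bond order on average at the transition state of the cyanomethyl member. In the same terms, the two forming bonds have made 18% of their change in bond order on average at the transition state of the oxazol-2-yl member, and the two forming bonds have made 19% of their change in bond order on average at the transition state of the 2-furyl member.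

Do C2-C7 and C3-C9 differ in how far each has come? At the transition state of the 3-furyl member, C2-C7 and C3-C9 are about equally far along, and at the transition state of the cyanomethyl member, C2-C7 and C3-C9 are about equally far along. Likewise, at the transition state of the 2-furyl member, C2-C7 and C3-C9 are about equally far along.

How evenly do the two bonds change across the series? The optimised structures carry a synchronicity of 0.87 at the transition state of the 3-furyl member and a synchronicity of 0.95 at the transition state of the cyanomethyl member. The other pair carries a synchronicity of 0.82 at the transition state of the oxazol-2-yl member and a synchronicity of 0.88 at the transition state of the 2-furyl member.

Next, a length. Take C2-C7, the new bond that joins the methylene end to the carbon with the methyl group. The calculation has a C2-C7 distance of 2.43 Å at the transition state of the 3-furyl member and a C2-C7 distance of 2.46 Å at the transition state of the cyanomethyl member. For the other pair you find a C2-C7 distance of 2.43 Å at the transition state of the oxazol-2-yl member and a C2-C7 distance of 2.45 Å at the transition state of the 2-furyl member.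

Then come the charges, one atom at a time. What does the atom bearing the varied group carry? You read C9 with a charge of -0.09 e at the transition state of the 3-furyl member and C9 with a charge of -0.09 e at the transition state of the cyanomethyl member. The other pair has C9 with a charge of -0.10 e at the transition state of the oxazol-2-yl member and C9 with a charge of -0.10 e at the transition state of the 2-furyl member. And what about its partner in the triple bond, the atom with the methyl group? Here you read C7 with a charge of -0.06 e at the transition state of the 3-furyl member and C7 with a charge of -0.06 e at the transition state of the cyanomethyl member. The other pair has C7 with a charge of -0.02 e at the transition state of the oxazol-2-yl member and C7 with a charge of -0.04 e at the transition state of the 2-furyl member.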